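Two bonds have to be made in `Cl[C:8]#[N+:3][O-:7].COC[C:9]#[N:6]>>COC[c:9]1[o:7][n:3][c:8](Cl)[n:6]1`: C8-N6 forms, and O7-C9 forms. None has to be broken outright as drawn. The partner holding C8 is a chain of three atoms with a chlorine at one end: C8 bears the chlorine and is triple-bonded to N3, N3 carries a formal positive charge, and O7, on N3, carries a formal negative charge. C8 and O7 are the two ends that take up new partners. The other molecule is methoxyacetonitrile, with a cyano group, C9 triple-bonded to N6, and a methylene carbon on C9 that carries a methoxy group. N6 is the open end of that cyano group, with nothing else on it. The triple bonds C8-N3 and N6-C9 each drop to a double bond. The product has a new ring of five atoms, in which C8 bears the chlorine and C9 bears the methoxymethyl group.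

A card (a summary in numbers, counted over reactions of one class) of this reaction's class rests on 33 reactions that we have computed ourselves; each is, as drawn, a 1,3-dipolar cycloaddition of a nitrile oxide to a nitrile; they all pair a nitrile oxide with a nitrile whose cyano group stands on a saturated carbon or an aromatic ring, a cyanoformate ester, a carbamoyl cyanide, a sulfonyl cyanide, or an N,N-disubstituted cyanamide; each holds 8 to 11 non-hydrogen atoms in all. A barrier counts from the separated molecules; all energies are electronic, at ωB97M-V/def2-TZVP//B3LYP-D3(BJ)/def2-SVP in the gas phase. From 8.6 kcal/mol to 14.1 kcal/mol run the middle eight tenths of the card's barriers; the median of all is 10.7 kcal/mol. Estimating each member by the median of all the others gives a mean absolute error of 1.8 kcal/mol, and 61% of the members come out within two kcal/mol. Left out in its turn, this reaction is given 10.8 kcal/mol. The calculation on this reaction itself puts the barrier at 8.7 kcal/mol. Among the card's barriers this one lies at the lower edge of the span that holds eight of ten, within 0.1 kcal/mol of that end. The estimate is 2.1 kcal/mol too high; this miss is about as large as the card's mean error, 1.8 kcal/mol. At the saddle point, the card has C8-N6 between 1.97 Å and 2.09 Å in eight of ten reactions and estimates 2.03 Å; calculated: 2.07 Å; the card has O7-C9 between 2.19 Å and 2.51 Å in eight of ten reactions and estimates 2.29 Å; calculated: 2.26 Å.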